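Start with the groups that sit at the reacting atoms in `C[C:10]([CH3:7])=[CH:8][C-:3](C)[N+:6]#[C:9]c1cc(F)cc(F)c1>>C[C:10](=[CH2:7])/[CH:8]=[C:3](C)\[N:6]=[CH:9]\c1cc(F)cc(F)c1`. The step drawn here, read from left to right, is a [1,6] shift of hydrogen from a methyl group, cis to the dipole on the far carbon of the vinyl group, to the nitrile carbon of a C-vinyl nitrile ylide, giving a 2-azatriene.

In the reactant, the hydrogen H7 sits on C7, a methyl carbon attached to C10. C10 also carries a second methyl group and is double-bonded to C8, which bears one hydrogen. C8 is attached to C3, the carbon with the negative formal charge, and C3 carries a methyl group of its own. Next along the chain comes N6, with the positive formal charge, tied by a triple bond to C9. C9 bears no hydrogen in the reactant; its one substituent is a phenyl ring with two fluorine atoms, each meta to the ring carbon joined to C9. Counting along the chain C7, C10, C8, C3, N6, C9 gives six atoms, with the hydrogen's starting carbon at one end and its receiving carbon at the other.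

H7-C9 forms and H7-C7 breaks, and H7 passes from C7 to C9. C7-C10 rises to a double bond, which makes C7 a methylene end. C10-C8 drops to a single bond, and C8-C3 rises to a double bond. The carbon-nitrogen triple bond of the reactant is drawn as a double bond in the product, and the product carries no formal charges.

A barrier is counted from the reactant at its lowest located minimum; all barriers rest on electronic energies from B3LYP-D3(BJ)/def2-SVP; every structure stays as optimised in the gas phase; a solvent model changes the energy alone. This step's barrier stands at 11.8 kcal/mol in a conductor-like polarizable continuum model of acetonitrile and at 12.6 kcal/mol in the SMD (solvation model based on density) continuum model of acetonitrile; the shift with the change of model is +0.8 kcal/mol. In the class as counted, 166 steps, the shifts centre on a median of +0.6 kcal/mol, with eight of ten inside +0.5 kcal/mol to +0.8 kcal/mol; this step, itself counted, lies at the upper edge of that span. With a further step of the class in view, the barrier in the SMD model of acetonitrile is estimated as the one in the conductor-like model of acetonitrile plus 0.6 kcal/mol, in most cases within 0.2 kcal/mol, the farthest that the span runs from its median; what the margin covers is the shift's spread among the counted steps, not a model's error. This step's barrier by the rule is 11.8 kcal/mol plus 0.6 kcal/mol, which is 12.4 kcal/mol; the calculation in the SMD model of acetonitrile gives 12.6 kcal/mol, so that 0.2 kcal/mol lies between the two, inside the margin; the barrier in the conductor-like model of acetonitrile, left as it is, lies 0.8 kcal/mol from the value computed in the SMD model of acetonitrile.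

How often such an estimate holds was counted on some computed cases of the class; for further cases it may hold less often.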